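Let us put the two structures on the board, `C/[C:5](C[N:6](C)[C:2]#N)=[CH:9]\N` on the left and `C[C@@:5]1([C@H:9](N)[C:2]#N)C[N:6]1C` on the right, and begin where the forecaster began. The forecaster pictured the carbon C9 of the double bond as the attacking atom, mistakenly taking it to be made electron rich by its amino group, which in fact enriches the far carbon C5, and it thought that C2 of the cyano group would receive the attack. The forecaster reasoned that the cyano group would then pass from nitrogen to carbon, and that the freed N6 would close onto C5. To the forecaster all of this should happen in a single event.

On the cost, the forecaster argued that the nitrogen-carbon link of the cyanamide would be reluctant to give way. It reasoned that the small ring with its fully substituted carbon would add to the price, and that the lost conjugation of the double bond would add again. The forecaster judged that the short tether and the amino group on C9 should help in return, and from this balance it guessed its barrier.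

For the geometry, the forecaster expected a long partial bond from C9 to C2. It reasoned that the closure of N6 onto C5 would be somewhat tighter, with C5 expected to turn cationic. The forecaster thought that the product end would bring no real driving force, and it concluded that the saddle point should be central.

Now we read the drawing for ourselves. C9-C2 forms, N6-C5 forms and N6-C2 breaks, while C5-C9 drops to a single bond. The four labelled atoms make up the ring of four atoms at the saddle point.

We start with the carbon-carbon contact, where the optimised structure shows a C9-C2 distance of 1.62 Å at the transition state. On that distance, the forecast of 2.15 Å for C9-C2 is 0.53 Å longer than the calculated value. We move on to the ring closure, and here we find an N6-C5 distance of 1.83 Å. The forecast of 2.05 Å for N6-C5 is 0.22 Å longer than the calculated value. The departing link completes the set with an N6-C2 distance of 1.53 Å, set against an N6-C2 distance of 1.34 Å at the reactant end of the path.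

Next we ask how far each bond has come, and for that we need a convention: bond orders are Wiberg bond orders in the IAO basis and charges are IAO charges, at B3LYP-D3(BJ)/def2-SVP. By that measure C9-C2 stands at 77% of its change in bond order at the transition state, and N6-C5 stands at 55% of its change in bond order. For the link that is given up, N6-C2 stands at 34% of its change in bond order. Across the set, on average the three forming and breaking bonds stand at 55% of their change in bond order. As to where the saddle point sits on the path, the blind forecast that the transition state would be central holds: the saddle point is central.

What remains is the height of the climb. Our convention for energies is this: unless something else is named, an energy here is an electronic energy at ωB97M-V/def2-TZVP on geometries from B3LYP-D3(BJ)/def2-SVP in the gas phase, and a barrier is counted from the minimum at the reactant end of the path. Two other functionals come ahead of the reference value: in the calculation there is a barrier in electronic energy above the minimum at the reactant end of the path at B3LYP-D3(BJ)/def2-SVP in the gas phase that comes to 69.4 kcal/mol, and then a barrier in electronic energy above the minimum at the reactant end of the path at M06-2X/def2-TZVP//B3LYP-D3(BJ)/def2-SVP in the gas phase that comes to 71.0 kcal/mol. The reference calculation has a barrier in electronic energy above the minimum at the reactant end of the path at ωB97M-V/def2-TZVP//B3LYP-D3(BJ)/def2-SVP in the gas phase that comes to 68.8 kcal/mol. Against this number, the blind forecast of 40.0 kcal/mol for the barrier in electronic energy above the minimum at the reactant end of the path at ωB97M-V/def2-TZVP//B3LYP-D3(BJ)/def2-SVP in the gas phase lies 28.8 kcal/mol under the calculated value.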